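`C[C:5]1(C)[O:8][CH:1]=[C:9]1C(=O)C(F)(F)F>>C[C:5](C)=[C:9](C(=O)C(F)(F)F)[CH:1]=[O:8]`

`C[Si](C)(C)C[C:9]1=[CH:1][O:8][C:5]1(C)C>>C[Si](C)(C)C[C:9](=[C:5](C)C)[CH:1]=[O:8]`

Each of the two reactions drawn here, read from left to right, is a four-electron ring opening of a 2H-oxete.

The single change between the two structures is the group on C9: a trifluoroacetyl group in the trifluoroacetyl member, a (trimethylsilyl)methyl group in the (trimethylsilyl)methyl member. In the trifluoroacetyl member a carbonyl carbon bearing a trifluoromethyl group is bonded to C9; in the (trimethylsilyl)methyl member a methylene carbon bearing a trimethylsilyl group is bonded to C9. Each reactant is a four-membered ring of three carbons and one oxygen. The ring runs O8, C1, C9, C5 and back to O8; C1 carries one hydrogen and a double bond to C9, and C5 carries two methyl groups. In both reactions O8-C5 breaks and no bond forms, and the ring opens. C1-C9 drops to a single bond, C9-C5 rises to a double bond, and O8-C1 rises to a double bond. The changed group sits next to the breaking bond: C9 is bonded to C5, an end of O8-C5, and is itself neither end of it. The products are open-chain aldehydes with C1 as the aldehyde carbon; their alkene bears the formyl group and the changed group on C9 and the two methyl groups on C5.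

Which barrier is the lower is said only for gaps over 1.0 kcal/mol; for either member a barrier is the height above the reactant at its lowest located minimum; the geometries come from B3LYP-D3(BJ)/def2-SVP for both kinds of energy, the harmonic frequencies from the same level; the numbers compared are barriers at B3LYP-D3(BJ)/def2-SVP in the gas phase; for the free energies every molecule counts as an ideal gas at 1 atm and 298.15 K. For the trifluoroacetyl member the barrier in electronic energy is 18.9 kcal/mol, for the (trimethylsilyl)methyl member it is 25.9 kcal/mol; the trifluoroacetyl member's is the lower by 7.0 kcal/mol. In free energy, the trifluoroacetyl member has a barrier of 17.2 kcal/mol and the (trimethylsilyl)methyl member one of 24.5 kcal/mol: the two lie 7.3 kcal/mol apart, and the trifluoroacetyl member has the lower barrier. With the change of the kind of energy the trifluoroacetyl member's barrier moves by -1.7 kcal/mol and the (trimethylsilyl)methyl member's by -1.4 kcal/mol: the gap (the (trimethylsilyl)methyl member's barrier less the trifluoroacetyl member's) goes from +7.0 kcal/mol to +7.3 kcal/mol and so moves by 0.3 kcal/mol. With 368 pairs of 264 reactions of this class counted, the sizes of the moves have these medians: 1.9 kcal/mol for a barrier, 0.4 kcal/mol for a gap; for eight of ten gaps the move is 1.0 kcal/mol or less; the order that is called in electronic energy, in 296 pairs, stands in free energy in 282, is turned round in none and is too close to call in 14; this pair is one of those counted. Turning to a further pair of the class, take the gap in electronic energy as the estimate of the gap in free energy, usually to within 1.0 kcal/mol; against a gap's 0.4 kcal/mol, a barrier's own median move is 1.9 kcal/mol: twice as much or more; these numbers are on the change of the kind of energy alone, not on how true the harmonic treatment is. With 0.3 kcal/mol, the move of this pair's gap lies within the allowance of 1.0 kcal/mol; the pair's order holds: the trifluoroacetyl member has the lower barrier in electronic energy and in free energy.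

How often such an estimate holds was counted on some computed cases of the class; for further cases it may hold less often.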